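`C1CC([NH2+:6][BH3-:7])C1.C[N:2]=[CH2:5]`

A cyclobutyl group sits on N6 and a methyl group on N2 in `C1CC([NH2+:6][BH3-:7])C1.C[N:2]=[CH2:5]>>C1CC([NH:6][BH2:7])C1.C[NH:2][CH3:5]`. The step drawn here, read from left to right, is a transfer of two hydrogens from an amine borane to an imine. The amine borane `[BH3-:7][NH2+:6]C1CCC1` carries a formal positive charge on N6 and a formal negative charge on B7, and these two atoms are bonded to each other. H6 is one of the two hydrogens on N6, and H7 is one of the three on B7. The imine `[CH2:5]=[N:2]C` has a double bond C5-N2, and C5 is its methylene end. On the product side stand the aminoborane `[BH2:7][NH:6]C1CCC1`, with no formal charge on N6 or B7, and dimethylamine `C[NH:2][CH3:5]`. Two bonds form, H6-N2 at the imine nitrogen and H7-C5 at the methylene end. Two bonds break, H6-N6 and B7-H7. C5-N2 drops to a single bond. A single level serves throughout, B3LYP-D3(BJ)/def2-SVP in the gas phase, for geometries and harmonic frequencies too; the class is one in which two molecules become two others; a reaction energy here is the product side's energy less the reactant side's, taken between the separate, relaxed molecules of the two sides. A correction of +1.5 kcal/mol leads from this step's reaction energy of -30.1 kcal/mol in electronic energy to -28.6 kcal/mol with zero-point energy. Zero-point energy is what vibrations hold even at absolute zero: the correction is the product side's zero-point energy less the reactant side's. Taking every class together, over 2,071 computed steps in which two molecules become two others, none larger than 23 non-hydrogen atoms, the middle one of the corrections is +1.2 kcal/mol; four in five stay between -0.2 kcal/mol and +1.8 kcal/mol; for a similar step of a class not counted here: add 1.2 kcal/mol to its electronic reaction energy; margin 1.4 kcal/mol. A step run backwards has the opposite correction, though, so that estimate holds only for steps like those counted. Narrowed to this class (127 counted steps) the median correction is +1.7 kcal/mol and four in five fall between +1.3 kcal/mol and +2.1 kcal/mol; this step lies inside that range. On a further step of the class the estimate of the reaction energy with zero-point energy is its electronic reaction energy plus 1.7 kcal/mol, give or take 0.4 kcal/mol, that range's farthest reach from its median; a margin here is on the correction alone, not on the reaction energy's own accuracy. The coarser rule, worked on this step, gives -28.9 kcal/mol where the calculation has -28.6 kcal/mol: 0.3 kcal/mol apart, inside the coarser rule's margin of 1.4 kcal/mol. By the class's rule the estimate is -30.1 kcal/mol plus 1.7 kcal/mol, or -28.4 kcal/mol: a gap of 0.2 kcal/mol to the computed -28.6 kcal/mol, inside that rule's margin of 0.4 kcal/mol; the nearer estimate is the class's.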